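`C[C@:7](C(F)(F)C(F)(F)F)([CH2:8][CH:5]=[CH2:6])[CH:9]=[CH2:1]`

Look at the ring of six atoms in which the bonds change: C1, C9, C7, C8, C5 and C6, a chair at the transition state in both members. You start from `[CH2:6]=[CH:5][CH2:8][C@@:7](C)([CH:9]=[CH2:1])C(F)(F)C(F)(F)F`, whose chain runs C1, C9, C7, C8, C5, C6, with a double bond at each end. What has to happen? The new bond is C6-C1, and C8-C7 breaks. C5-C8 rises to a double bond, and C7-C9 rises to a double bond. C6-C5 drops to a single bond, and C9-C1 drops to a single bond.

Now set `[CH2:6]=[CH:5][CH2:8][C@:7](C)([CH:9]=[CH2:1])COC(C)=O` beside it. What has been changed? One group on C7. That atom carries a methyl group in both reactions, and its other group is pentafluoroethyl in one member and acetoxymethyl in the other. The varied group therefore sits directly on a ring atom, the one that loses its bond to C8. What does this swap do to the barrier? Do the bonds in the ring respond? Does the charge on C7?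

Take the barrier, and a word on the energies comes with it: unless something else is named, an energy here is an electronic energy at ωB97M-V/def2-TZVP on geometries from B3LYP-D3(BJ)/def2-SVP in the gas phase, and a barrier is counted from the reactant at its lowest located minimum. In the calculation, from the pentafluoroethyl member to the acetoxymethyl member the barrier in electronic energy above the reactant at its lowest located minimum at ωB97M-V/def2-TZVP//B3LYP-D3(BJ)/def2-SVP in the gas phase goes up by 3.4 kcal/mol, from 34.7 kcal/mol to 38.1 kcal/mol.

Now open up each member's transition state, and note that charges are IAO charges and bond orders are Wiberg bond orders in the IAO basis, at B3LYP-D3(BJ)/def2-SVP. Begin at the end of the ring that carries the group: how far has C8-C7 broken in each member? Then cross to C6-C1: how far has that bond formed? And what of the charges on C6, C8 and C1? The two members are about the same in the share of its change in bond order that C6-C1 has made, the share of its change in bond order that C8-C7 has made, the charge on C6, the charge on C8 and the charge on C1, all at the transition state. Where on the path does each saddle point stand? The transition state is central in both members.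

Which atom is left? C7 itself, the carrier of the group. The charge on C7 at the transition state of the pentafluoroethyl member, -0.02 e, is more negative than that at the transition state of the acetoxymethyl member, 0.03 e.

And where does the step end? In each product the group stays on C7, now doubly bonded to C9. For the two ends of the step, the calculation has it that the reaction energy in electronic energy between the separate, relaxed molecules of the two sides at ωB97M-V/def2-TZVP//B3LYP-D3(BJ)/def2-SVP in the gas phase for the acetoxymethyl member, -2.6 kcal/mol, is higher than that for the pentafluoroethyl member, -3.9 kcal/mol.

Set one last pair of computed barriers beside the pair you have seen. The barrier in electronic energy above the reactant at its lowest located minimum at B3LYP-D3(BJ)/def2-SVP in the gas phase for the acetoxymethyl member, 31.6 kcal/mol, is higher than that for the pentafluoroethyl member, 27.7 kcal/mol.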